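The step `C/[C:3](C[C:8](=O)[NH2:4])=[CH:1]\N>>C[C:3]1([CH:1](N)[NH2:4])C[C:8]1=O` starts from a molecule with an amino group and one hydrogen on C1, a methyl group and a methylene group on C3, and a carbonyl oxygen and the amide nitrogen N4 on C8. A carbon-carbon bond forms, a carbon-nitrogen bond forms, a carbon-nitrogen bond breaks and a carbon-carbon double bond becomes a single bond: this step and the other members of its class, steps that start from one molecule, taken from two public data sets and computed anew, share this pattern of bonds. The class takes in which changing bonds share an atom and leaves out all else in a structure; in size the members go up to 10 non-hydrogen atoms. The reactant `C/[C:3](=[CH:1]\N)C[C:8]([NH2:4])=O` is a primary amide: its carbonyl carbon C8 is joined through the methylene group to C3, and C3 and C1 are the two ends of the double bond of an enamine. N4 carries two hydrogens and is bonded to C8 as its one heavy neighbour. In this step C8-N4 breaks, and the new bond N4-C1 ties that nitrogen to the amino-bearing carbon. The new bond C8-C3 joins the carbonyl carbon to the methyl-bearing carbon, and C3-C1 drops to a single bond. At the saddle point the reacting atoms C1, C3, C8 and N4 form a ring of four atoms. The product `C[C:3]1([CH:1](N)[NH2:4])C[C:8]1=O` is a cyclopropanone, with a new three-membered ring made up of two quaternary-type ring carbons and the methylene carbon. In it C8 bears the carbonyl oxygen, C3 bears the methyl group and C1, and C1 bears two amino groups and one hydrogen. Electronic energies in the gas phase, barriers from the minimum at the reactant end of the path; both levels on geometries from B3LYP-D3(BJ)/def2-SVP. The barrier of this step: 72.1 kcal/mol at B3LYP/def2-SVP; 71.9 kcal/mol at B3LYP-D3(BJ)/def2-SVP; the move, -0.2 kcal/mol. The class's own record, 182 steps computed alike: a median move of -0.7 kcal/mol, eight of ten from -1.8 kcal/mol to +0.2 kcal/mol: this step lies inside that span. The class's median move, -0.7 kcal/mol, is smaller than the allowance, so it is the allowance that counts; for a next step of this class computed alike, add the class's median to its barrier at B3LYP/def2-SVP and allow 1.1 kcal/mol either way for the barrier at B3LYP-D3(BJ)/def2-SVP: of the steps counted, eight of ten or more bear that out. Left as it stands, this step's 72.1 kcal/mol at B3LYP/def2-SVP lies 0.2 kcal/mol from its barrier at B3LYP-D3(BJ)/def2-SVP; the class's median added gives a sum of 71.4 kcal/mol, 0.5 kcal/mol away: within the allowance; for this one step adding the median widens the miss. This step is one of the 182 steps counted.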